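Question: for the addition of ethene to the methyl-bearing cumulene below, how high is the barrier, how long are the changing bonds at the saddle point, and where on the path does that saddle point lie?

On seeing the structures, the forecaster thought of a hydrogen transfer and a carbon-carbon bond formation running through one cyclic transition state. The reaction is `[CH2:4]=[CH2:5].[H]/N=C/[C:3](=[C:8]=N)[CH3:6]>>[H]/N=C/[C:3](/[C:8](=N\[H])[CH2:5][CH3:4])=[CH2:6]`, and partner A is `[H]/N=C/[C:3]([CH3:6])=[C:8]=N`, which bears C3, C6, H6 and C8, and partner B is `[CH2:4]=[CH2:5]`, which bears C4 and C5. As drawn, C6 is the methyl carbon on C3, and C3 is doubly bonded to C8, the middle carbon of the cumulated unit that ends in nitrogen. C6-H6 breaks. C4-H6 forms. C5-C8 forms. The atoms C3, C6, H6, C4, C5 and C8 close a ring of six at the transition state.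

The forecaster reasoned that ethene carries no polarizing substituent, so the transition state would get scant help from charge transfer and the barrier should stay high. It reasoned also that attack at C8 would turn the cumulated unit into an ordinary imine, and that the new double bond from C3 would end up conjugated with both imine groups. The forecaster concluded that this pull toward the product should bring the barrier somewhat below what unactivated partners would usually show. For the geometry, the forecaster mistakenly took both partners to be unpolarized, though partner A is a polar ketenimine, and so held that they should change their bonds fairly evenly. It expected the new carbon-carbon contact to be long yet inside van der Waals distance. It expected the breaking bond to hydrogen to be clearly stretched, with H6 roughly shared between its two carbons. On the position of the saddle point, the forecaster argued that the drive toward the product would move it toward the reactants, while the poor ethene partner would move it toward the product. The forecaster judged that the two effects should cancel, so that the saddle point would be central.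

Now the calculation, geometry before energy. The saddle point shows 1.61 Å for C4-H6 and 1.95 Å for C5-C8 and 1.21 Å for C6-H6 at the transition state. H6 thus lies nearer to C6, and is less evenly shared than the forecaster expected. For reference, the path begins with a C6-H6 distance of 1.10 Å at the reactant end of the path and ends with a C5-C8 distance of 1.52 Å at the product end of the path. The vibration that carries the system over the top appears as a single imaginary frequency of 756i cm-1, and within it C4-H6 makes up 58% of the stretching of the three forming and breaking bonds in the imaginary mode.

How far has each bond come? A convention is needed here: charges are IAO charges and bond orders are Wiberg bond orders in the IAO basis, at B3LYP-D3(BJ)/def2-SVP. By that measure, C5-C8 has covered 51% of the way to its product bond order at the transition state, while C4-H6 has covered 27% of the way to its product bond order and C6-H6 has covered 29% of the way to its product bond order. The bonds have thus changed less evenly than the forecaster expected. Over all three, the three forming and breaking bonds have made 36% of their change in bond order on average. The calculation also finds that at the transition state, C4-H6 is less advanced than C5-C8, and that at the transition state, C6-H6 is less advanced than C5-C8. As for the course of the whole event, along the path the bonds change in one stage. The question of charge transfer between the molecules is answered by a net charge of -0.02 e on partner A at the transition state. On the orbital side, the gap from the HOMO of partner A to the LUMO of partner B at B3LYP-D3(BJ)/def2-SVP, 6.4 eV, is smaller than the gap from the HOMO of partner B to the LUMO of partner A at B3LYP-D3(BJ)/def2-SVP, 6.8 eV.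

The energies come next, and their convention is stated once: unless something else is named, an energy here is an electronic energy at ωB97M-V/def2-TZVP on geometries from B3LYP-D3(BJ)/def2-SVP in the gas phase, and a barrier is counted from the complex of the two partners. The calculation gives a barrier of 39.0 kcal/mol in electronic energy above the complex of the two partners at ωB97M-V/def2-TZVP//B3LYP-D3(BJ)/def2-SVP in the gas phase. The choice of functional can be judged on the same structure: on this one geometry the barrier in electronic energy above the complex of the two partners in the gas phase comes to 31.9 kcal/mol at B3LYP-D3(BJ)/def2-SVP, 38.1 kcal/mol at M06-2X/def2-TZVP and 39.0 kcal/mol at ωB97M-V/def2-TZVP. Across the whole step the calculation gives a reaction energy of -26.5 kcal/mol in electronic energy between the minima at the two ends of the path at ωB97M-V/def2-TZVP//B3LYP-D3(BJ)/def2-SVP in the gas phase. What does it cost to bend each molecule into its shape at the saddle point? Here the electronic distortion energy of partner B at B3LYP-D3(BJ)/def2-SVP in the gas phase, 12.1 kcal/mol, is smaller than that of partner A, 31.2 kcal/mol. Against these costs stands an electronic interaction energy of -14.5 kcal/mol between the two distorted partners at the transition state at B3LYP-D3(BJ)/def2-SVP in the gas phase.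

The verdicts follow, guess by guess. On the height of the climb, the blind forecast of 29.0 kcal/mol for the barrier in electronic energy above the complex of the two partners at ωB97M-V/def2-TZVP//B3LYP-D3(BJ)/def2-SVP in the gas phase came out 10.0 kcal/mol too low. On the new carbon-carbon contact, the blind forecast of 2.15 Å for C5-C8 at the transition state came out 0.20 Å too long. On the bond to hydrogen that is given up, the forecast of 1.35 Å for C6-H6 came out 0.14 Å too long, which counts as a hit. On where the saddle point lies along the path, the blind forecast that the transition state would be central does not hold: the saddle point is early.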